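`C[Si](C)(C)O[CH2:9][CH2:8][O:4][C:3](C)=[O:7]>>C[C:3]([OH:7])=[O:4].C[Si](C)(C)O[CH:9]=[CH2:8]`

`C[C:3](=[O:7])[O:4][CH2:8][CH2:9]c1ncco1>>C[C:3]([OH:7])=[O:4].c1coc([CH:9]=[CH2:8])n1`

Each of the two reactions drawn here, read from left to right, is an ester pyrolysis (syn elimination of an acid from a carboxylic or carbonic ester).

The trimethylsiloxy member and the oxazol-2-yl member start from the same acetate end: a methyl on the carbonyl carbon C3, the carbonyl oxygen O7, and the ester oxygen O4, which carries a two-carbon chain, C8 and then C9. The chemistry on that frame is also shared. O7 takes the hydrogen H9 from C9, so H9-O7 forms and H9-C9 breaks, and C8-O4 breaks as well. C9-C8 rises to a double bond, O4-C3 rises to a double bond, and C3-O7 drops to a single bond. H9, O7, C3, O4, C8 and C9 form a ring of six atoms at the transition state.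

The one change is the group on C9, so it sits directly on a reacting atom. In the trimethylsiloxy member, an oxygen bearing a silicon with three methyl groups is joined to C9. In the oxazol-2-yl member, C9 carries a five-membered ring with one nitrogen and one oxygen, attached through the ring carbon between those two atoms. Each member gives acetic acid, with the former H9 now on O7. The other product is the alkene of C8 and C9, which keeps the group: trimethylsilyl vinyl ether from the trimethylsiloxy member, and an oxazole ring carrying a vinyl group from the oxazol-2-yl member.

Both members' barriers are counted from the reactant at its lowest located minimum; the energies at both levels rest on the geometries optimised at B3LYP-D3(BJ)/def2-SVP; the kind of energy and the medium stay the same throughout: electronic energy, in the gas phase; at 1.0 kcal/mol or less a gap counts as too close to call.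

The barriers at B3LYP-D3(BJ)/def2-SVP are 50.4 kcal/mol for the trimethylsiloxy member and 42.9 kcal/mol for the oxazol-2-yl member; between the two lies a gap of 7.5 kcal/mol, the oxazol-2-yl member being the lower.

At ωB97M-V/def2-TZVP one finds a barrier of 56.1 kcal/mol for the trimethylsiloxy member and of 46.5 kcal/mol for the oxazol-2-yl member: the oxazol-2-yl member has the lower barrier, by 9.6 kcal/mol.

With the change of level the trimethylsiloxy member's barrier moves by +5.7 kcal/mol and the oxazol-2-yl member's by +3.6 kcal/mol; with its sign, as the oxazol-2-yl member's barrier less the trimethylsiloxy member's, the gap reads -7.5 kcal/mol and then -9.6 kcal/mol: a move of 2.1 kcal/mol.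

Among 154 counted pairs that 164 reactions of the class form, a single barrier moves by a median of 4.7 kcal/mol, the gap of a pair by a median of 0.6 kcal/mol, signs left aside; eight of ten gaps stay within 1.1 kcal/mol; 102 of the pairs have a gap that is called at B3LYP-D3(BJ)/def2-SVP: at ωB97M-V/def2-TZVP the order is kept in 92 of these, turned round in none and too close to call in 10; this pair is one of those counted.

As for a further pair of this class, what the gap is at B3LYP-D3(BJ)/def2-SVP serves as the estimate at ωB97M-V/def2-TZVP, and eight of ten stay within 1.1 kcal/mol of that; against a gap's 0.6 kcal/mol, a barrier's own median move is 4.7 kcal/mol: twice as much or more; these numbers are on the change of level alone, not on how true either level is.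

Worked on this pair: a move of 2.1 kcal/mol, beyond the allowance of 1.1 kcal/mol; the pair's order holds: the oxazol-2-yl member has the lower barrier at B3LYP-D3(BJ)/def2-SVP and at ωB97M-V/def2-TZVP.

How often such an estimate holds was counted on some computed cases of the class; for further cases it may hold less often.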